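How high is the barrier of the step `COC(OC)[C:5](=[C:9]=[O:4])[C:10](C)=[O:6].C[C:2]#[CH:1]>>COC(OC)[c:5]1[c:9](=[O:4])[cH:1][c:2](C)[o:6][c:10]1C`, and on what does the number depend?

Two bonds have to be made, O6-C2 and C9-C1, and no bond is drawn as broken outright. The remaining changes are changes of order. O6-C10 drops to a single bond. C5-C9 drops to a single bond. C10-C5 rises to a double bond. The triple bond C2-C1 drops to a double bond. On one side stands the ketene unit, with C5 doubly bonded to C9 and C9 doubly bonded to O4; C5 also bears the dimethoxymethyl group and the carbonyl group of C10 and O6. On the other side stands the alkyne, with hydrogen on C1 and a methyl group on C2. The methyl group of the alkyne ends up on C2, beside O6, and the hydrogen on C1, beside C9. The product, as drawn, holds a six-membered ring. The step drawn here, read from left to right, is a [4+2] cycloaddition of an alpha-oxoketene with an alkyne to a 4H-pyran-4-one.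

Three things are open. How high is the saddle point above the starting molecules? How far does the answer move when the count starts at the complex of the two partners? And what do other levels give on the same structures?

A convention comes first: barriers are counted from the separated molecules; unless something else is named they are given in electronic energy, in the gas phase, at ωB97M-V/def2-TZVP//B3LYP-D3(BJ)/def2-SVP. The calculation gives the step a 20.8 kcal/mol barrier in electronic energy above the separated molecules at ωB97M-V/def2-TZVP//B3LYP-D3(BJ)/def2-SVP in the gas phase.

The reactant end of the path is a minimum of its own, the complex of the two partners, and it serves as a second zero. From this zero the same saddle point has a 24.4 kcal/mol barrier in electronic energy above the complex of the two partners at ωB97M-V/def2-TZVP//B3LYP-D3(BJ)/def2-SVP in the gas phase. How far apart do the two zeros lie at the level of the geometry itself? Counted from the complex of the two partners the barrier in electronic energy at B3LYP-D3(BJ)/def2-SVP in the gas phase is 5.2 kcal/mol higher than counted from the separated molecules. One caution: in a basis of this size each partner borrows the other's basis functions once the two are close, which lowers the complex and the transition state by a few kcal/mol against the separated molecules (basis-set superposition).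

Next comes the level of theory, with the structures kept as they are. On the geometries optimised at B3LYP-D3(BJ)/def2-SVP, the saddle point's and those of the minima on both sides, the barrier in electronic energy above the separated molecules in the gas phase comes to 13.7 kcal/mol at B3LYP-D3(BJ)/def2-SVP, 16.3 kcal/mol at PBE0-D3(BJ)/def2-TZVP, 18.2 kcal/mol at ωB97X-D/def2-SVP, 22.1 kcal/mol at ωB97X-D/def2-TZVP and 20.8 kcal/mol at ωB97M-V/def2-TZVP. Each level can also be set against the one used for the geometry. Going from B3LYP-D3(BJ)/def2-SVP to PBE0-D3(BJ)/def2-TZVP//B3LYP-D3(BJ)/def2-SVP, in electronic energy in the gas phase, raises the barrier, counted from the separated molecules, by 2.5 kcal/mol. Likewise, going from B3LYP-D3(BJ)/def2-SVP to ωB97X-D/def2-SVP//B3LYP-D3(BJ)/def2-SVP, in electronic energy in the gas phase, raises the barrier, counted from the separated molecules, by 4.5 kcal/mol. In the same way, going from B3LYP-D3(BJ)/def2-SVP to ωB97X-D/def2-TZVP//B3LYP-D3(BJ)/def2-SVP, in electronic energy in the gas phase, raises the barrier, counted from the separated molecules, by 8.3 kcal/mol.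

Where does the step lead? The step has a reaction energy in electronic energy between the minima at the two ends of the path at ωB97M-V/def2-TZVP//B3LYP-D3(BJ)/def2-SVP in the gas phase that comes to -55.9 kcal/mol. It also has a reaction energy in electronic energy between the minima at the two ends of the path at B3LYP-D3(BJ)/def2-SVP in the gas phase that comes to -60.0 kcal/mol.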